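B: In `[n:5]1[c:4](-c2ccc(cc2)C(Nc2ccnc(Oc3ccc(cc3)Cl)n2)=O)[n:2][n:6][c:8](C)[n:3]1.O([CH:9]=[CH2:10])C>>C(=O)(Nc1ccnc(n1)Oc1ccc(cc1)Cl)c1ccc([C@@:4]23[N:5]=[N:3][C@:8]([N:6]=[N:2]2)(C)[C@@H:9]([CH2:10]3)OC)cc1`, which new carbon-carbon bond is shorter at the saddle point?

A: The drawing shows a cycloaddition of an alkene to a tetrazine, as far as the bicycle that still holds nitrogen. C4-C10 and C8-C9 form, and C10-C9 becomes single. N3-N5 turns into a double bond, and N2-N6 turns into a double bond.

B: What sits on C4, C8, C9 and C10?

A: C8 carries the methyl group and C4 the benzene ring with the amide. C9 carries the methoxy group, and C10 is a methylene end.

B: The groups on C4 and C8 differ, and those on C9 and C10 differ too. Are the new bonds equally long at the saddle point?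

A: C8-C9 in the transition structure, 2.21 Å, is longer than C4-C10, 2.00 Å. In the product the computation returns C4-C10 at 1.55 Å at the product end of the path and C8-C9 measuring 1.56 Å at the product end of the path. Now, GFN2-xTB yielded the Wiberg bond orders and the charges.

B: What are the bond orders of the two new bonds at the saddle point?

A: The optimised saddle point has a C4-C10 bond order of 0.41 at the saddle point and a C8-C9 bond order of 0.25.

B: And the alkene carbons and the ring nitrogens?

A: The alkene carbons show a C10-C9 bond order of 1.43. The nitrogen pairs show an N3-N5 bond order of 1.54 and an N2-N6 bond order of 1.56.

B: Which partner gives electrons?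

A: The methyl vinyl ether has given up electron density at the saddle point, and the substrate has taken up electron density at the saddle point.

B: How high does the barrier lie, and what is the reaction energy?

A: For the energies, the zero is the complex of both partners, in gas-phase electronic energy. Both energies and geometries were taken from OrbMol v2, which is a neural network potential. The potential was trained to match ωB97M-V/def2-TZVPD. Geometries and energies both include a correction from a small network taught on like steps at the potential's target DFT level. The computation returns a barrier of 22.1 kcal/mol. The step itself has a reaction energy of -10.2 kcal/mol between the path's two minima. Just one starting conformer and arrangement of the partners was followed.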